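`Fc1ccc(-c2noc([C@H]3CCc4c(nn[n:5]4[C:2]4([CH3:7])[CH2:1][CH2:8][O:4][CH2:6][CH2:3]4)C3)n2)cc1`

Start with the saturated ring C3-C6-O4-C8-C1-C2, for this is the part that moves in `Fc1ccc(-c2noc([C@H]3CCc4c(nn[n:5]4[C:2]4([CH3:7])[CH2:1][CH2:8][O:4][CH2:6][CH2:3]4)C3)n2)cc1`. What happens here is a tetrahydropyran ring moving out of its chair. Follow the ring around and you meet O4 directly across from C2, with the methylene carbons C1, C3, C6 and C8 on either side of them. Behind both geometries and energies stands a neural network potential, OrbMol v2. Now look at C2, the only ring atom with groups other than hydrogen. It carries the methyl carbon C7 and, through the C2-N5 bond, the nitrogen N5 of an aromatic triazole. That triazole is fused to a second carbon ring, and this ring holds an oxadiazole at its stereocentre, with a fluorophenyl group at the far end of the chain. The whole of that long arm hangs from C2, beside C7. The drawing gives you the bonds and leaves the fold of the ring open, and you have some questions to ask. Which way do the groups on C2 point? In the chair, C7 on C2 is axial and N5 on C2 is equatorial. Must this chair be the lower of the ring's two chairs? A chair with an axial group need not be the lower of the ring's two chairs. Where does the ring go from here? From the chair the ring moves to a twist-boat. How far does it fold along the way? The total pucker of the ring moves from 0.56 Å through 0.60 Å in the transition state to 0.77 Å. Now you can turn to the energies of that path. The potential aims to copy ωB97M-V in def2-TZVPD. What does the step cost you? Energies are gas-phase electronic energy, measured from the first minimum. From the chair, the ring climbs a barrier of 9.1 kcal/mol to reach the transition state. A single starting conformer underlies the barrier. And where does the ring settle? The end lies 3.9 kcal/mol above the start. The twist-boat then faces a barrier of 5.2 kcal/mol for the way back. Here your walk along the ring comes to its end. The opposite chair lies beyond this step and was left out.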